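Student: What does this ring with a sulfone in it do, and how high is the barrier for that step?

Tutor: Begin with what stands in the drawing: `CC(C)(C)[C:5]1=[CH:2][CH2:1][S:3](=O)(=O)[CH2:8]1>>CC(C)(C)[C:5]([CH:2]=[CH2:1])=[CH2:8].O=[S:3]=O`. The left side is a ring of five atoms, running C5, C2, C1, S3, C8 and back to C5. C5 carries the tert-butyl group, a carbon with three methyl groups outside the ring, and this is the only substituent on the ring carbons. C5 is also joined to C2 by the ring's one carbon-carbon double bond, and C2 bears a single hydrogen. C1 and C8 are methylene groups, one on each side of the sulfur. S3 holds two oxygens, each by a double bond, and two carbons. The two carbons on sulfur differ in their neighbours: C1-S3 ends at a methylene group beside the hydrogen-bearing C2, and C8-S3 ends at a methylene group beside C5, the carbon with the tert-butyl group.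

Now compare the right side. The sulfur stands there with its two oxygens and no carbon, as sulfur dioxide, `O=[S:3]=O`. C1-S3 breaks, C8-S3 breaks, and the ring is gone. The four carbons stay joined in a chain, C1, C2, C5, C8, and they hold two double bonds in place of one. C1-C2 rises to a double bond. C5-C8 rises to a double bond. C2-C5 drops to a single bond. Each link between these carbons in the diene `[CH2:1]=[CH:2][C:5](=[CH2:8])C(C)(C)C` is already present in the ring. No hydrogen changes its atom: C1 and C8 end as methylene groups, and C2 keeps its hydrogen. The tert-butyl group stays on C5, which now stands inside the chain, and none of that group's bonds changes.

Energies are electronic, at B3LYP-D3(BJ)/def2-SVP; the barrier is counted from the minimum at the reactant end of the path; each number in a solvent rests on single points at the gas-phase geometries and is set against the gas phase; 0.5 kcal/mol or less counts as about the same. The calculation gives a barrier of 20.9 kcal/mol in the gas phase. In the conductor-like model acetonitrile raises the barrier by 1.6 kcal/mol and toluene raises it by 1.0 kcal/mol. In SMD acetonitrile raises the barrier by 1.7 kcal/mol and toluene raises it by 1.1 kcal/mol. For each solvent the two continuum models, the conductor-like one and SMD, give barriers within 0.5 kcal/mol of each other. The charges are IAO charges. The labelled atoms are the sulfur S3 and the four chain carbons C1, C2, C5 and C8, where C1-S3 and C8-S3 break, C1-C2 and C5-C8 each rise to a double bond, and C2-C5 drops to a single bond. Signs aside, the labelled atoms bear 0.64 e less charge at the transition state than at the reactant end of the path. Of every 100 steps computed alike whose labelled atoms bear over 0.10 e less charge, signs aside, at the transition state, acetonitrile in the conductor-like model lowers the barrier in 31, leaves it about the same in 38 and raises it in 31: this step is one of the 31 with the higher barrier; in SMD acetonitrile raises this step's barrier. With the geometries unchanged, a better level, ωB97M-V/def2-TZVP, gives this step a gas-phase barrier of 35.8 kcal/mol.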